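Question: which bonds does the step drawn here make and lose, and where does it stand in its class?

The groups at the reacting atoms can be read off the drawing: `COc1ccc([C:5]#[N+:1][CH2-:9])cc1.CO[CH:7]=[CH2:2]>>COc1ccc([C:5]2=[N:1][CH2:9][CH2:2][C@@H:7]2OC)cc1`.

The step drawn here, read from left to right, is a 1,3-dipolar cycloaddition of a nitrile ylide to an alkene.

In the ylide, C5 carries a phenyl ring with a methoxy group para to it, and a triple bond joins C5 to N1, which bears the formal positive charge. N1 is also joined to C9, a methylene carbon with the formal negative charge. The other reactant is methyl vinyl ether: C7 carries the methoxy oxygen and one hydrogen, C2 carries two hydrogens, and a double bond joins C7 to C2.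

The product is one neutral molecule, a cyclic imine whose five-membered ring holds C5, N1, C9, C2 and C7. Two bonds form. C5-C7 is a new bond between the aryl-bearing carbon of the ylide and the methoxy-bearing carbon of the ether, and C9-C2 is a new bond between the two methylene ends. The C7-C2 double bond drops to a single bond, and the triple bond of the ylide is drawn as a double bond in the ring. No pair of atoms comes apart in this step. In the product, N1 carries neither charge nor hydrogen, C9 and C2 are neighbouring methylene groups, and C7 is a stereocentre with a defined configuration as drawn.

Reaction energies are differences between the separate, relaxed molecules of the two sides; the geometries come from B3LYP-D3(BJ)/def2-SVP and stay the same at both levels; the energies are electronic, in the gas phase.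

This step's reaction energy reads -66.5 kcal/mol at B3LYP-D3(BJ)/def2-SVP and -72.6 kcal/mol at ωB97M-V/def2-TZVP; that is a shift of -6.1 kcal/mol.

For this class (262 counted steps), the shift has its median at -6.6 kcal/mol; -7.9 kcal/mol to -5.8 kcal/mol holds eight of ten; this step, one of those counted, lies inside that span.

For a further step in this class, the estimate of the reaction energy at ωB97M-V/def2-TZVP is the value at B3LYP-D3(BJ)/def2-SVP less 6.6 kcal/mol, with a margin of 1.3 kcal/mol (how far that span reaches from its median); it is the shift's spread that the margin measures: how near either level comes to the true value is another matter.

On this step: -66.5 kcal/mol less 6.6 kcal/mol gives -73.1 kcal/mol; at ωB97M-V/def2-TZVP the calculation gives -72.6 kcal/mol, 0.5 kcal/mol away, inside the margin.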